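Question: for the loss of carbon dioxide from `C[C:8]1(C)[O:9][C:6](=O)[C:3]1(C)O`, how high is the barrier at each of the levels applied to the optimised geometries, and how does each other level shift it against the geometry's own level?

Answer. The bonds change within a ring of four atoms, C3, C6, O9 and C8, and at the saddle point these reacting atoms form that ring. With labels the reactant reads `C[C:3]1(O)[C:6](=O)[O:9][C:8]1(C)C`. C3 bears a methyl group and a hydroxyl group and is joined to the carbonyl carbon C6. C6 is joined to the ring oxygen O9, and O9 to C8, which bears two methyl groups. C8 is bonded back to C3.

The whole step is `C[C:3]1(O)[C:6](=O)[O:9][C:8]1(C)C>>C[C:3](O)=[C:8](C)C.O=[C:6]=[O:9]`. C3-C6 breaks and C8-O9 breaks. C3-C8 rises to a double bond, which leaves the enol `CC(C)=C(C)O`. C6-O9 rises to a double bond, which leaves `O=C=O`. Two bonds break, none forms, and one molecule becomes two.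

The saddle point and the minima on both sides of it were optimised at B3LYP-D3(BJ)/def2-SVP in the gas phase. Every other level enters as a single point on those geometries. Two things are open. What barrier does each level assign to this step? By how much does each differ from the geometry's own level?

An energy needs its convention, and here barriers are counted from the minimum at the reactant end of the path; unless something else is named they are given in electronic energy, in the gas phase, at B3LYP-D3(BJ)/def2-SVP.

The barriers come next, with the geometry's own level at the head of the list and the others in the order of their names: on the geometries optimised at B3LYP-D3(BJ)/def2-SVP, the saddle point's and those of the minima on both sides, the barrier in electronic energy above the minimum at the reactant end of the path in the gas phase comes to 29.5 kcal/mol at B3LYP-D3(BJ)/def2-SVP, 30.5 kcal/mol at B3LYP/def2-SVP, 35.2 kcal/mol at M06-2X/def2-TZVP and 34.4 kcal/mol at ωB97M-V/def2-TZVP.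

The reaction energies belong to a paragraph of their own. For the geometry's own level the calculation finds a -15.7 kcal/mol reaction energy in electronic energy between the minima at the two ends of the path at B3LYP-D3(BJ)/def2-SVP in the gas phase. The single point that stands next in the list yields a -16.5 kcal/mol reaction energy in electronic energy between the minima at the two ends of the path at B3LYP/def2-SVP//B3LYP-D3(BJ)/def2-SVP in the gas phase. The single point after it has a -14.5 kcal/mol reaction energy in electronic energy between the minima at the two ends of the path at M06-2X/def2-TZVP//B3LYP-D3(BJ)/def2-SVP in the gas phase. The remaining one comes out as a -12.1 kcal/mol reaction energy in electronic energy between the minima at the two ends of the path at ωB97M-V/def2-TZVP//B3LYP-D3(BJ)/def2-SVP in the gas phase.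

Now the shifts in the barrier, in the same order of levels. Set against B3LYP-D3(BJ)/def2-SVP, B3LYP/def2-SVP//B3LYP-D3(BJ)/def2-SVP moves the barrier, counted from the minimum at the reactant end of the path, by 1.0 kcal/mol, which counts as about the same, both in electronic energy in the gas phase. Set against B3LYP-D3(BJ)/def2-SVP, M06-2X/def2-TZVP//B3LYP-D3(BJ)/def2-SVP raises the barrier, counted from the minimum at the reactant end of the path, by 5.7 kcal/mol, both in electronic energy in the gas phase. Set against B3LYP-D3(BJ)/def2-SVP, ωB97M-V/def2-TZVP//B3LYP-D3(BJ)/def2-SVP raises the barrier, counted from the minimum at the reactant end of the path, by 4.8 kcal/mol, both in electronic energy in the gas phase.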